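On the left of `CC[C:4](=[O:1])[SiH3:2]>>CC[C:4][O:1][SiH3:2]`, the carbonyl carbon C4 carries two groups besides its oxygen O1: an ethyl group and a silyl group whose silicon, Si2, holds three hydrogens. The starting molecule is a three-carbon chain that ends in this carbonyl, with silicon bonded directly to the carbonyl carbon. O1 is a plain carbonyl oxygen, bonded to C4 alone and bearing no group of its own. Next to C4 stands the methylene end of the ethyl group, and no other carbon touches the reacting atoms. In the reaction the silyl group crosses from carbon to oxygen: Si2-C4 breaks, Si2-O1 forms in the same step, and C4-O1 drops to a single bond. The product is a carbene: C4 now bears only the ethyl group and O1, two bonds in all, and O1 now bears silicon. This reaction's class has a card (the numbers of one class's reactions, counted together), which rests on 48 reactions of our own computing; each is, as drawn, a 1,2-shift of silicon from carbon to oxygen in an acylsilane; they all start from an acylsilane with three hydrogens or three methyl groups on silicon, or an acetylsilane with two hydrogens and a carbon group on silicon. The level is ωB97M-V/def2-TZVP//B3LYP-D3(BJ)/def2-SVP in the gas phase, the energies are electronic, and a barrier counts from the minimum at the reactant end of the path. Eight of ten barriers of the card lie between 27.7 kcal/mol and 30.5 kcal/mol; the median is 29.3 kcal/mol. Tried on its own members, each left out in turn, the median of the others misses the calculated barrier by 0.9 kcal/mol on the mean; 85% of these estimates lie within two kcal/mol. For this reaction, left out of the count, the card says 29.3 kcal/mol. This reaction's barrier from the calculation itself is 29.7 kcal/mol. Among the card's barriers this one lies inside the span that holds eight of ten. The estimate missed by 0.4 kcal/mol, too low; that is smaller than the card's mean error of 0.9 kcal/mol. At the saddle point, for Si2-O1 eight of ten of the card's reactions have 1.81 Å to 1.89 Å, the card estimates 1.84 Å, and the calculation gives 1.81 Å; for Si2-C4 eight of ten of the card's reactions have 2.04 Å to 2.09 Å, the card estimates 2.06 Å, and the calculation gives 2.09 Å.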